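How high is the barrier for the step drawn here, in which one copper complex carries both a hydride and an alkene? The drawing gives the start on the left and the end on the right: `[CuH:1]<-1(<-[C]2N(C=CN2c2c(C)cccc2C)c2c(C)cccc2C)<-[CH:3](CC(C)(/C=C2/C(=O)CC[C@H]2C(C)=C)C)=[CH2:2]1>>[Cu:1]([CH2:2][CH2:3]CC(C)(C)/C=C1\[C@H](C(C)=C)CCC1=O)<-[C]1N(C=CN1c1c(cccc1C)C)c1c(cccc1C)C`. What happens here is the shift of a hydride from copper to the inner carbon of a bound alkene. At the start, Cu1 carries H1 and holds the alkene C3-C2 side-on, with C2 as the end carbon of that alkene and C3 as its inner carbon. The ligands of Cu1 at the start include a dixylyl imidazolylidene carbene. The carbene stays on Cu1 through to the end, where the only other group on Cu1 is C2. As the drawing has it, C3-H1 forms while Cu1-H1 and Cu1-C3 break. C3 also bears a chain leading to a carbon with two methyl groups, and beyond that carbon stands a ring ketone with an exocyclic alkene and an isopropenyl group. The bonds of this part stay as they are from start to end. The drawing leaves several matters open. Which way does the hydride add across the alkene? The drawing set the direction of addition, the calculation did not choose it, and the direction with Cu1 on C3 is not covered here. Does another group of the molecule take the hydride first? Whether the hydride would take another group of the molecule first was not examined. Which spin state applies? The complex was computed as a singlet throughout. OrbMol v2 (a neural network potential) supplied structures and energies; the potential was trained to reproduce ωB97M-V/def2-TZVPD, and a small network, taught at that level on copper hydride insertions that leave copper on the inner carbon and on like steps at other metals, but on none that leave copper on the end carbon, corrected both geometries and energies. What becomes of the copper contacts on the way to the saddle point? At the start Cu1-H1 is 1.58 Å, at the transition state 1.62 Å, and at the start Cu1-C3 is 2.04 Å, at the saddle point 2.03 Å. What do the new contact and the alkene look like there? C3-H1 stands at 1.60 Å at the transition state, and C3-C2 runs from 1.38 Å at the start to 1.44 Å at the saddle point. No bond lengths are quoted for the end, as too few were checked. Barriers are counted from the starting form, as gas-phase electronic energy. The hydride shift has a 14.8 kcal/mol barrier. The barrier rests on one starting conformer. Where does the end lie on this scale? The end lies 15.8 kcal/mol below the start. The electronic energies hold no zero-point energy, and a hydrogen moves in this step.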